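The reaction as drawn is `C[C@@H](NC(=O)c1ccc(C#Cc2ncccc2F)cn1)C(C)(C)[OH:2].Cn1cc[n+:7]([C:5](C)=O)c1.CC(C)C(=O)[O-:3]>>C[C@@H](NC(=O)c1ccc(C#Cc2ncccc2F)cn1)C(C)(C)[O:2][C:5](C)=O.CC(C)C(=O)[OH:3].Cn1cc[n:7]c1`.

What do the structures show? O2 is the hydroxyl oxygen of the substrate, it carries H2, and its carbon bears two methyl groups. C5 is the acetyl carbon, bonded to N7 of the methylimidazolium ring, and the ring carries the positive charge. O3 is the negatively charged oxygen of the isobutyrate. O2-C5 and H2-O3 form, while C5-N7 and O2-H2 break. In the products O2 bears the acetyl group, O3 bears the former H2, and the ring is neutral.

The change drawn is an acyl transfer from an acyl imidazolium ion to an alcohol, with a carboxylate taking the proton.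

How high should the barrier be? The forecaster saw the structures, the changing bonds, the method and what was asked, but no number. It reasoned that the acyl imidazolium would be a very strong electrophile with a low intrinsic demand. The forecaster expected the reactants to lie as a tightly bound ion pair in the gas phase. It thought that reaching the transition state would cost part of that stabilisation. The forecaster argued that the two methyl groups next to O2 would hinder the approach to C5. It concluded that ion-pair stabilisation and this hindrance would partly offset the strong activation.

What should the proton do at the saddle point? The forecaster pictured it in flight between O2 and O3. It reasoned that O2 would become much more acidic as it bonded to the cationic acyl carbon. It thought that the carboxylate would be a strong base in the gas phase. The forecaster expected a substantially shared proton, with O2-H2 clearly stretched and slightly shorter than H2-O3.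

How high is the barrier in the calculation? The origin of both geometries and energies is a neural network potential, OrbMol v2. The potential imitates ωB97M-V/def2-TZVPD. A small network trained on similar steps at the potential's target DFT level corrected each electronic energy. Counting starts at the path's first minimum, in gas-phase electronic energy; at the start of the path the molecules lie together as one complex. The calculation returns an 8.9 kcal/mol barrier. The blind forecast of 12.0 kcal/mol for the barrier turned out 3.1 kcal/mol too high. The balance of the step is an energy of reaction of -19.2 kcal/mol between the minima at either end, with the products still together as one complex. The barrier starts from a single conformer and arrangement of the partners, and a lower one may exist.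

What does the transition state look like at C5? Wiberg bond orders stem from GFN2-xTB. The saddle point shows a bond order of 0.35 for O2-C5 at the transition state and a bond order of 0.82 for C5-N7. For the oxygen at C5, the optimised structures have O2-C5 at 1.94 Å in the transition structure and O2-C5 at 1.36 Å at the end of the path. On the ring side of C5, the computed geometries have C5-N7 at 1.46 Å in the path's first minimum and C5-N7 at 1.51 Å at the saddle point.

What, then, of the proton between O2 and O3? The saddle point carries a bond order of 0.36 for O2-H2 and a bond order of 0.47 for H2-O3. On the side of O2, the computed geometries give O2-H2 measuring 1.00 Å in the path's first minimum and O2-H2 at 1.25 Å in the transition state. The guess of 1.15 Å for O2-H2 was 0.10 Å too short. On the side of O3, the optimised structures hold H2-O3 at 0.98 Å at the product end of the path and H2-O3 at 1.17 Å at the saddle. The forecast of 1.30 Å for H2-O3 ended up 0.13 Å too long. Zero-point energy is not part of the electronic energies, and a hydrogen moves in this step. The path ends with the imidazole off the carbon, and a shallow adduct in between cannot be ruled out at the reference level.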